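The bonds to be made in `[CH:9]#[N+:4][S-:6].CC(C)OC(=O)[CH:7]=[CH2:5]>>CC(C)OC(=O)[C@H:7]1[CH:9]=[N:4][S:6][CH2:5]1` are C9-C7 and S6-C5. In the same step C7-C5 drops to a single bond, and C9-N4 drops from a triple to a double bond. The step drawn here, read from left to right, is a 1,3-dipolar cycloaddition of a nitrile sulfide to an alkene.

One reactant, `[CH:9]#[N+:4][S-:6]`, is a chain of three heavy atoms. C9 carries one hydrogen and is joined to N4 by a triple bond. N4 bears the formal positive charge and has S6 as its other neighbour, and S6, the terminal atom, bears the formal negative charge. C9 and S6 are the two ends of this chain, and each of them receives a new bond in the step.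

The other reactant, `CC(C)OC(=O)[CH:7]=[CH2:5]`, is the isopropyl ester of acrylic acid. Its carbon-carbon double bond C7-C5 has two different ends: C5 is a methylene end bearing two hydrogens, while C7 bears one hydrogen and the ester group, attached through its carbonyl carbon.

The pairing as drawn puts C9 with C7 and S6 with C5: the hydrogen-bearing carbon of the three-atom chain meets the ester-bearing alkene carbon, and the sulfur meets the methylene end.

The product, `CC(C)OC(=O)[C@H:7]1[CH:9]=[N:4][S:6][CH2:5]1`, holds a new five-membered ring of C7, C9, N4, S6 and C5, and it carries no formal charge. C7, a stereocentre as drawn, now bears the ester group on the ring; C9 bears its hydrogen and a double bond to N4; C5 is a ring methylene between S6 and C7.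

Geometries from B3LYP-D3(BJ)/def2-SVP; on them electronic energies in the gas phase, barriers from the complex of the two partners. From the separated molecules this step's barrier at B3LYP-D3(BJ)/def2-SVP reads 0.8 kcal/mol; they first bind to a complex 7.9 kcal/mol below them, and from that complex the barriers here are counted. The depth of the complex is no sharp number here: in a double-zeta basis close partners borrow each other's basis functions, and that lowers both the complex and the transition state by a few kcal/mol against the separated molecules. 8.7 kcal/mol at B3LYP-D3(BJ)/def2-SVP, 8.7 kcal/mol at B3LYP-D3(BJ)/def2-TZVP: this step's barrier moves by 0.0 kcal/mol between the two. The 667 steps of its class computed alike show +0.7 kcal/mol in the median for that change, eight of ten between +0.1 kcal/mol and +1.1 kcal/mol: this step lies under the lower end of that span. What to allow for on a next step of this class computed alike: 0.6 kcal/mol around the barrier at B3LYP-D3(BJ)/def2-SVP with the class's median added, as in eight of ten or more of these steps. This step's own sum, 9.4 kcal/mol, misses its barrier at B3LYP-D3(BJ)/def2-TZVP by 0.7 kcal/mol: more than the allowance; with nothing added the two barriers lie 0.0 kcal/mol apart; this step is itself among the 667 steps counted.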